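Student: In `N#CC[C:9]#[N+:1][S-:3].COC[C:5](c1ncco1)=[O:6]>>COC[C@:5]1(c2ncco2)[C:9](CC#N)=[N:1][S:3][O:6]1`, which bonds have to be made and broken, and what does the path between the two sides look like?

Tutor: Two bonds have to be made, C9-C5 and S3-O6, and none is drawn as breaking outright. Two more bonds keep their atoms and lose drawn order. C9-N1 is a triple bond in `N#CCC#[N+][S-]` and a double bond in `COC[C@@:5]1(c2ncco2)[O:6][S:3][N:1]=[C:9]1CC#N`. C5-O6 is a double bond in `COCC(=O)c1ncco1` and drops to a single bond on the right-hand side.

Now take the drawing slowly, atom by atom. In `N#CC[C:9]#[N+:1][S-:3]` the chain of reacting atoms runs C9, N1, S3. N1 carries the formal positive charge, S3 the formal negative one, and C9 bears a cyanomethyl group. In `COC[C:5](c1ncco1)=[O:6]` the ketone carbon C5 holds O6, a methoxymethyl group and an oxazole ring. On the right, C9 is joined to C5 and S3 to O6, so the chain and the two atoms of the ketone close up into a ring: C5, C9, N1, S3, O6. The product holds a new five-membered ring. C5 ends up with four different neighbours: O6, C9, the methoxymethyl group and the oxazole ring. The cyano group and the oxazole ring are drawn alike on both sides.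

The step drawn here, read from left to right, is a 1,3-dipolar cycloaddition of a nitrile sulfide to a carbonyl group. This way round is computed here as a rival to the other one; whether partners of these two kinds take it in an experiment is not said here.

You will want two conventions in hand for the walk along the path. Here, what follows is electronic energy at B3LYP-D3(BJ)/def2-SVP in the gas phase wherever nothing else is named, with each barrier counted from the complex of the two partners. Likewise, by bond order is meant the Wiberg bond order in the IAO basis, by charge the IAO charge. Along the path the bonds change in one stage.

Begin with the atom pairs C9 and C5, S3 and O6. 3% into the stretch of the path in which the bonds change, the electronic energy at B3LYP-D3(BJ)/def2-SVP in the gas phase stands at 8.6 kcal/mol above the complex of the two partners; C9-C5 is 2.62 Å long (bond order 0.05), S3-O6 is 2.86 Å long (0.05).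

Where, on the way to the new bonds at C5 and O6, does the transition state lie? The transition state comes at 53% of the stretch of the path in which the bonds change. And how far have the bonds around C5, C9, S3 and O6 changed at that transition state? Judged by how far the bond changes have come at the transition state, 40% on average (under 40% early, over 60% late), the transition state is central; the per cent of the stretch says where it lies on the way, which is another measure. Look once again at the pairs C9-C5 and S3-O6. 53% into the stretch of the path in which the bonds change, the electronic energy at B3LYP-D3(BJ)/def2-SVP in the gas phase stands at 19.9 kcal/mol above the complex of the two partners; C9-C5 is 1.99 Å long (bond order 0.42), S3-O6 is 2.41 Å long (0.29).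

At 53% of that stretch the path is not yet at its end: the energy there lies 26.4 kcal/mol above the minimum at the product end of the path. Between the two ends of the path, the calculation gives a reaction energy of -6.5 kcal/mol in electronic energy between the minima at the two ends of the path at B3LYP-D3(BJ)/def2-SVP in the gas phase.

How high is the barrier, then? The path has a barrier of 19.9 kcal/mol in electronic energy above the complex of the two partners at B3LYP-D3(BJ)/def2-SVP in the gas phase. Beside it stands a barrier of 21.1 kcal/mol in electronic energy above the complex of the two partners at ωB97M-V/def2-TZVP//B3LYP-D3(BJ)/def2-SVP in the gas phase. On the same geometries the more reliable ωB97M-V/def2-TZVP gives this step a reaction energy of -20.9 kcal/mol.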